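`Fc1ccc([C:3]#[N+:1][O-:8])cc1.C1CC1[C:2]#[CH:6]>>Fc1ccc(-[c:3]2[n:1][o:8][cH:6][c:2]2C2CC2)cc1`

`C1CC1[C:3]#[N+:1][O-:8].C1CC1[C:2]#[CH:6]>>C1CC1[c:3]1[n:1][o:8][cH:6][c:2]1C1CC1`

Each of the two reactions drawn here, read from left to right, is a 1,3-dipolar cycloaddition of a nitrile oxide to an alkyne.

What stays the same in both reactions is the alkyne: a carbon-carbon triple bond, C2-C6, with a hydrogen on C6 and a cyclopropyl ring on C2. The reacting end of the other partner stays the same too. It is a nitrile oxide, a chain of three atoms with C3 triple-bonded to N1 and N1 single-bonded to O8, a formal plus charge on N1 and a formal minus charge on O8. The bond changes are also shared. Two bonds form, C3-C2 and O8-C6, and none breaks as drawn. C3-N1 and C2-C6, triple bonds in the starting molecules, end up as bonds of the new ring, and the five atoms C3, N1, O8, C6 and C2 close into that ring.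

The one group that is changed sits on C3, an atom that gains a bond. In the 4-fluorophenyl member it is a benzene ring joined to C3 through one ring carbon, with fluorine on the ring carbon opposite. In the cyclopropyl member it is a three-membered carbon ring joined to C3 through one of its carbons.

Each product is an isoxazole, its ring running O8, N1, C3, C2, C6. C6 keeps its hydrogen and C2 keeps its cyclopropyl ring, while C3 carries the changed group. The product of the cyclopropyl member therefore has cyclopropyl rings on two neighbouring ring carbons.

The barriers are given in electronic energy, in the gas phase; each structure is the one optimised at B3LYP-D3(BJ)/def2-SVP, whatever the level of its energy; the zero of both barriers is the separated molecules; which barrier is the lower is said only for gaps over 1.0 kcal/mol.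

The 4-fluorophenyl member comes to a barrier of 19.4 kcal/mol at B3LYP/def2-SVP, the cyclopropyl member to one of 18.3 kcal/mol; between the two lies a gap of 1.1 kcal/mol, the cyclopropyl member being the lower.

At B3LYP-D3(BJ)/def2-SVP the barrier is 11.8 kcal/mol for the 4-fluorophenyl member and 11.5 kcal/mol for the cyclopropyl member, a gap of 0.3 kcal/mol: too close to call.

Between B3LYP/def2-SVP and B3LYP-D3(BJ)/def2-SVP the two barriers move by -7.6 kcal/mol (the 4-fluorophenyl member) and -6.8 kcal/mol (the cyclopropyl member); taken as the cyclopropyl member's barrier less the 4-fluorophenyl member's, the gap is -1.1 kcal/mol at B3LYP/def2-SVP and -0.3 kcal/mol at B3LYP-D3(BJ)/def2-SVP, a move of 0.8 kcal/mol.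

With 342 pairs of 234 reactions of this class counted, the same change of level moves a barrier by 6.2 kcal/mol in the median and a pair's gap by 0.4 kcal/mol, sizes without sign; eight of ten gaps move by 1.0 kcal/mol or less; 188 of the pairs have a gap that is called at B3LYP/def2-SVP: at B3LYP-D3(BJ)/def2-SVP the order is kept in 162 of these, turned round in none and too close to call in 26; the class's count takes in this pair too.

When a further pair of the class is taken up, the gap at B3LYP-D3(BJ)/def2-SVP is estimated as the gap at B3LYP/def2-SVP, plus or minus 1.0 kcal/mol in eight cases of ten; the barriers themselves move at least twice as far: 6.2 kcal/mol in the median against 0.4 kcal/mol; what is counted is what the change of level does to a pair's gap, not the error of either level.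

This pair's own move of the gap, 0.8 kcal/mol, lies within the 1.0 kcal/mol that covers eight cases of ten; the cyclopropyl member has the lower barrier at B3LYP/def2-SVP; at B3LYP-D3(BJ)/def2-SVP the two are too close to call.

How often such an estimate holds was counted on some computed cases of the class; for further cases it may hold less often.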